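Take the forecaster's seat for a moment. It saw the structures, the bonds that change, the level, the medium and the question asked. It saw no number of the calculation. You can share that view, so here is the step: `F/[CH:4]=[CH:2]/COC/[CH:1]=[CH:6]/[CH:7]=[CH:9]/Cl>>F[C@@H:4]1[C@H:2]2COC[C@H:1]2[CH:6]=[CH:7][C@H:9]1Cl`.

The step drawn here, read from left to right, is an intramolecular Diels-Alder reaction.

What can you read off the drawing? A chain of four carbons, C1, C6, C7 and C9, holds two double bonds, and C9 carries a chlorine. C2 and C4 share a further double bond, and C4 carries a fluorine. A methylene, an oxygen and a second methylene tie C2 to C1. In the product, a five-membered ring holding the oxygen shares a bond with a new six-membered ring. Two bonds form, C1-C2 and C9-C4. C6-C7 rises to a double bond, and C1-C6, C7-C9 and C2-C4 each drop to a single bond.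

How high should the climb be? The forecaster judged that neither partner was strongly activated. It reasoned that the fluorine and the chlorine would give only weak help. The main help was expected to come from the tether. The forecaster thought the tether would also exact a price, since the five-membered ring would have to be nearly formed while the six-membered ring was still open. The forecaster inferred a single number for the barrier from that balance.

What about the two new bonds? The forecaster reasoned that the tether would pull C1 and C2 close. It expected C1-C2 to be the more advanced of the two. It argued that C9-C4 would stay longer, since lone-pair repulsion between the two halogen-bearing carbons would hold them apart. The double bonds were expected to be only partly shifted, and the forecaster pictured the transition state as central.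

Now to the calculation. Here the level is ωB97M-V/def2-TZVP//B3LYP-D3(BJ)/def2-SVP in the gas phase, energies are told in free energy (harmonic, 1 atm) and a barrier is measured from the minimum at the reactant end of the path, save where something else is named.

How high is the climb? In the calculation, keeping the structures of the saddle point and of the minima on both sides as B3LYP-D3(BJ)/def2-SVP gave them, the barrier in free energy (harmonic, 1 atm) above the minimum at the reactant end of the path in the gas phase is 24.0 kcal/mol at B3LYP-D3(BJ)/def2-SVP, 28.0 kcal/mol at B3LYP/6-31G(d), 26.7 kcal/mol at M06-2X/6-311+G(d,p), 23.0 kcal/mol at PBE0-D3(BJ)/def2-TZVP and 28.7 kcal/mol at ωB97M-V/def2-TZVP. The blind forecast of 29.0 kcal/mol for the barrier in free energy (harmonic, 1 atm) above the minimum at the reactant end of the path at ωB97M-V/def2-TZVP//B3LYP-D3(BJ)/def2-SVP in the gas phase proved 0.3 kcal/mol too high, which counts as a hit. The step as a whole carries a -38.5 kcal/mol reaction energy between the minima at the two ends of the path, in free energy (harmonic, 1 atm) at ωB97M-V/def2-TZVP//B3LYP-D3(BJ)/def2-SVP in the gas phase.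

Next, look at the saddle point itself. The optimised structure has C1-C2 measuring 2.21 Å at the transition state. The forecast of 2.15 Å for C1-C2 proved 0.06 Å too short, which counts as a hit. For the bond between the two halogen-bearing carbons, you get C9-C4 measuring 2.24 Å. The forecast of 2.35 Å for C9-C4 proved 0.11 Å too long, which counts as a hit. For scale, the new bonds in the product give C1-C2 measuring 1.54 Å at the product end of the path and C9-C4 measuring 1.52 Å.

What motion carries the molecule across? The saddle point has a single imaginary frequency of 536i cm-1. Of the stretching of the two forming bonds in the imaginary mode, C9-C4 makes up 58%.

How do the bonds change along the way? Along the path the bonds change in one stage. Along the path C1-C2 and C9-C4 change together.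

And how far have they come at the saddle point? The charges are IAO charges and the bond orders are of Wiberg's kind, in the IAO basis, at B3LYP-D3(BJ)/def2-SVP. The two forming bonds show C1-C2 with a bond order of 0.35 at the transition state and C9-C4 with a bond order of 0.34. Along the chain from C1 to C9 you find C6-C7 with a bond order of 1.40, with C1-C6 with a bond order of 1.46 and C7-C9 with a bond order of 1.47. At the fluorine end stands C2-C4 with a bond order of 1.47. On average the two forming bonds stand at 35% of their change in bond order. The blind forecast that the transition state would be central does not hold: the saddle point is early.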